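Let us start at the reactant end, with nothing yet changed, and simply read what stands on the board. One partner is `[CH:7]#[N+:2][NH-:4]`, three heavy atoms in a row: the carbon C7, the central nitrogen N2 with its formal positive charge, and the terminal nitrogen N4 with its formal negative charge and one hydrogen. The other partner is `COB(OC)/[CH:9]=[CH:3]/C`, an alkene in which C9 bears the boron with its two methoxy groups and C3 bears the methyl group. The product we are heading for is `COB(OC)[C@@H:9]1[CH:7]=[N:2][NH:4][C@H:3]1C`, a ring with five members.

We go round that ring and list what has to happen. C7-C9 forms, and N4-C3 forms; these two close the ring. C7-N2 is drawn triple at the start and double in the product. C9-C3 drops to a single bond. The reacting atoms at the saddle point make a ring of five: C7, N2, N4, C3 and C9.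

That leaves us with questions for the path. Where on it does the transition state lie? How long are the two new bonds there? Do the two ends close together or one after the other? And how high is the climb?

Two conventions go up on the board. For the bonds, bond orders are Wiberg bond orders in the IAO basis. For the energies, barriers are counted from the complex of the two partners; unless something else is named they are given in electronic energy, in the gas phase, at B3LYP-D3(BJ)/def2-SVP.

Now we walk along the path and stop at the top, where the things to look at are the two gaps, carbon to carbon on the boron side and nitrogen to carbon on the methyl side. In the calculation, 34% into the stretch of the path in which the bonds change, the electronic energy at B3LYP-D3(BJ)/def2-SVP in the gas phase stands at 10.6 kcal/mol above the complex of the two partners; C7-C9 is 2.40 Å long (bond order 0.22), N4-C3 is 2.29 Å long (0.26). This is the saddle point itself: the transition state lies at 34% of the stretch of the path in which the bonds change. The climb to it is a barrier in electronic energy above the complex of the two partners at B3LYP-D3(BJ)/def2-SVP in the gas phase that comes to 10.6 kcal/mol. On the same geometries we also have a barrier in electronic energy above the complex of the two partners at ωB97M-V/def2-TZVP//B3LYP-D3(BJ)/def2-SVP in the gas phase that comes to 11.7 kcal/mol.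

What of the position of this saddle point in terms of bonding? Here judged by how far the bond changes have come, the transition state is early.

We keep our eyes on the same two contacts and move on toward the product side, past the crest, to ask what the ring looks like once the energy has passed the level of the starting complex. The computed path shows that 74% into the stretch of the path in which the bonds change, the electronic energy at B3LYP-D3(BJ)/def2-SVP in the gas phase stands at 12.6 kcal/mol below the complex of the two partners; C7-C9 is 1.92 Å long (bond order 0.72), N4-C3 is 1.84 Å long (0.75).

The remaining question is the one about sequence. Each new bond has a point at which it passes the middle of its own change. For the carbon end, C7-C9 reaches half of its change at 56% of the stretch of the path in which the bonds change. For the nitrogen end, N4-C3 reaches half of its change at 52% of that stretch. And for the sequence as a whole, along the path N4-C3 and C7-C9 change together.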